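The structures as drawn are `CC[N:1]=[C:7]=NC.[O:5]=[CH:8][OH:3]>>CC[NH:1]/[C:7](=N/C)[O:5][CH:8]=[O:3]`. N1 carries an ethyl group and is joined by a double bond to C7. C7 carries no hydrogen: its two neighbours are N1 and a second nitrogen, joined by a double bond as well, and that second nitrogen carries a methyl group. In the other partner, `[O:5]=[CH:8][OH:3]`, C8 carries one hydrogen and two oxygens: O5 by a double bond and O3 by a single bond. O3 carries H3.

The step drawn here, read from left to right, is an addition of a carboxylic acid to a carbodiimide over a ring of six, giving the O-acylisourea.

Reading the two sides against each other, two bonds form and one breaks. N1-H3 forms, so H3 passes from O3 to N1. C7-O5 forms, so the oxygen that was doubly bound to C8 comes to stand between C7 and C8. O3-H3 breaks. The drawing shows three further changes: O5-C8 drops to a single bond, C8-O3 rises to a double bond, and N1-C7 drops to a single bond, leaving C7 with a double bond to the nitrogen that carries the methyl group. The ring named above runs through N1, C7, O5, C8, O3 and H3.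

The path can now be followed from the reactant end. Energies are given in electronic energy at B3LYP-D3(BJ)/def2-SVP in the gas phase and a barrier is counted from the complex of the two partners, unless something else is named. For the bonds, the bond orders are of Wiberg's kind, in the IAO basis.

Where on the path does the transition state lie? The transition state lies at 41% of the stretch of the path in which the bonds change. The atoms to look at there are H3, between O3 and N1, and the pair C7 and O5. 41% into the stretch of the path in which the bonds change, the electronic energy at B3LYP-D3(BJ)/def2-SVP in the gas phase stands at 15.0 kcal/mol above the complex of the two partners; N1-H3 is 1.14 Å long (bond order 0.59), C7-O5 is 2.13 Å long (0.21), O3-H3 is 1.40 Å long (0.28).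

How high is the barrier at the transition state? The step has a barrier that comes to 15.0 kcal/mol in electronic energy above the complex of the two partners at B3LYP-D3(BJ)/def2-SVP in the gas phase. Beside it stands a barrier that comes to 16.3 kcal/mol in electronic energy above the complex of the two partners at ωB97M-V/def2-TZVP//B3LYP-D3(BJ)/def2-SVP in the gas phase.

Which of the two new bonds has come further at the transition state? At the transition state, C7-O5 is less advanced than N1-H3. And how does O3-H3, the bond that breaks, stand against N1-H3 there? At the transition state, O3-H3 and N1-H3 are about equally far along.

Is the transition state early, central or late, going by the bonds? Early or late is judged here by the bond orders: on average the three forming and breaking bonds have come 51% of their way at the transition state (early under 40%, late over 60%), which makes it central; the place on the way, in per cent of the stretch, is a second measure.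

Do the bonds change together or one after the other? Along the path O3-H3 and N1-H3 change together, and along the path C7-O5 lags behind N1-H3. Along the path the bonds change in one stage.

The next bond to look at is C7-O5, the new link between the two partners, with O3-H3 beside it. 74% into the stretch of the path in which the bonds change, the electronic energy at B3LYP-D3(BJ)/def2-SVP in the gas phase stands at 8.9 kcal/mol above the complex of the two partners; N1-H3 is 1.03 Å long (bond order 0.77), C7-O5 is 1.75 Å long (0.57), O3-H3 is 1.66 Å long (0.11). The point at 74% of that stretch is not the path's end: its energy stands 14.2 kcal/mol above the minimum at the product end of the path. The step carries a -5.3 kcal/mol reaction energy in electronic energy between the minima at the two ends of the path at B3LYP-D3(BJ)/def2-SVP in the gas phase.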